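The labelled atoms of `[CH:5]#[N+:7][CH2-:4].C[C:8](C=O)=[CH2:1]>>C[C@:8]1(C=O)[CH2:4][N:7]=[CH:5][CH2:1]1` name the bonds to be made, C5-C1 and C4-C8. As drawn, from left to right, this step is a 1,3-dipolar cycloaddition of a nitrile ylide to an alkene. In the nitrile ylide `[CH:5]#[N+:7][CH2-:4]`, C5 carries one hydrogen and a triple bond to N7, which bears the formal positive charge; N7 is singly bonded to C4, a methylene carbon with the formal negative charge. The alkene `[CH2:1]=[C:8](C)C=O` has a methylene end, C1, double-bonded to C8, and C8 carries a methyl group and an aldehyde group. The product `C[C@@:8]1(C=O)[CH2:1][CH:5]=[N:7][CH2:4]1` is a neutral molecule with a five-membered ring. In it, C1-C8 drops to a single bond, and C5 and N7 share a double bond. No atom pair loses its bond. C4 stands between N7 and C8, and C1 between C8 and C5. C8 has four carbon neighbours and is drawn with one defined configuration. The comparison is of electronic energies in the gas phase; both levels are run on one set of geometries, from B3LYP-D3(BJ)/def2-SVP; a reaction energy is the difference between the separate, relaxed molecules of the two sides. This step's reaction energy reads -59.4 kcal/mol at B3LYP/def2-SVP and -65.7 kcal/mol at B3LYP-D3(BJ)/def2-SVP, a shift of -6.3 kcal/mol. Over 262 counted steps of this class, the shift has a median of -7.4 kcal/mol, eight of ten from -9.0 kcal/mol to -6.1 kcal/mol; this step, one of those counted, lies inside that span. On a further step of the class, take 7.4 kcal/mol off the value at B3LYP/def2-SVP, and the result estimates its reaction energy at B3LYP-D3(BJ)/def2-SVP, give or take 1.6 kcal/mol (how far the span above reaches from its median); the margin is on the shift between the two levels alone, not on how accurate either level is. Worked on this step, -59.4 kcal/mol less 7.4 kcal/mol makes -66.8 kcal/mol; the calculation at B3LYP-D3(BJ)/def2-SVP has -65.7 kcal/mol; the difference, 1.1 kcal/mol, is inside the margin. On the same geometries the more reliable ωB97M-V/def2-TZVP gives this step a reaction energy of -72.7 kcal/mol.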